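The oxazol-2-yl member: `C[C:2](=O)[O:5]/[C:7](C)=[CH:9]\[C:8](c1ncco1)=[O:6]>>C[C:2](=O)[O:6]/[C:8](c1ncco1)=[CH:9]\[C:7](C)=[O:5]`

The 3-furyl member: `C[C:2](=O)[O:5]/[C:7](C)=[CH:9]\[C:8](c1ccoc1)=[O:6]>>C[C:2](=O)[O:6]/[C:8](c1ccoc1)=[CH:9]\[C:7](C)=[O:5]`

As drawn, from left to right, either reaction is a 1,5-shift of an acyl group between the two oxygens of an enol ester of a 1,3-dicarbonyl compound.

Same in both: the acetyl group, with C2 as its carbonyl carbon, and the chain of O5, C7, C9, C8 and O6. Each reactant is an enol ester. O5 carries the acetyl group, C7 carries a methyl group and is double-bonded to C9, and C9 is bonded to the ketone carbon C8, whose carbonyl oxygen is O6. In both reactions O6-C2 forms and O5-C2 breaks. Along the chain, C7-O5 rises to a double bond, C9-C7 drops to a single bond, C8-C9 rises to a double bond and O6-C8 drops to a single bond. One group differs, the ring on C8. The oxazol-2-yl member has an oxazole ring, joined through the carbon between its nitrogen and its oxygen. The 3-furyl member has a furan ring, joined through a carbon that is not bonded to the ring oxygen. Either ring sits directly on C8, an atom of the chain, next to O6, which takes up the acetyl group. Each product is an enol ester with the acetyl group on O6 and the ring on the enol carbon C8, while C7 and its methyl group are part of a ketone.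

No lower barrier is named where the two lie within 1.0 kcal/mol; no structure is optimised anew for the other kind of energy: geometries and harmonic frequencies are those of B3LYP-D3(BJ)/def2-SVP; the barriers are given at B3LYP-D3(BJ)/def2-SVP, in the gas phase, all of them; the zero of both barriers is the reactant at its lowest located minimum; zero-point-corrected means that the zero-point energy of the harmonic vibrations is added to the electronic energy.

The barriers in electronic energy are 13.5 kcal/mol for the oxazol-2-yl member and 12.1 kcal/mol for the 3-furyl member: the two lie 1.4 kcal/mol apart, and the 3-furyl member has the lower barrier.

The oxazol-2-yl member's barrier stands at 12.8 kcal/mol and the 3-furyl member's at 11.5 kcal/mol in the zero-point-corrected energy: the 3-furyl member has the lower barrier, by 1.3 kcal/mol.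

Going from electronic energy to the zero-point-corrected energy, the barrier of the oxazol-2-yl member moves by -0.7 kcal/mol, that of the 3-furyl member by -0.6 kcal/mol; the 3-furyl member's barrier less the oxazol-2-yl member's makes a gap of -1.4 kcal/mol before the change and of -1.3 kcal/mol after, a move of 0.1 kcal/mol.

Across 311 counted pairs of 235 reactions in this class, the same change of the kind of energy moves a barrier by 0.6 kcal/mol in the median and a pair's gap by 0.2 kcal/mol, sizes without sign; eight of ten gaps move by 0.3 kcal/mol or less; where the gap is called in electronic energy, in 175 pairs, the order holds in the zero-point-corrected energy in 168, turns in none and is too close to call in 7; the count takes in this pair too.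

If a further pair of this class is in question, the estimate of the gap in the zero-point-corrected energy is the gap in electronic energy, to within 0.3 kcal/mol in eight cases of ten; a single barrier is another matter: its median move, 0.6 kcal/mol, is at least twice the gap's, 0.2 kcal/mol; the 0.3 kcal/mol comes from the spread of the gaps' moves and says nothing of the error of the harmonic treatment.

This pair's gap moves by 0.1 kcal/mol, within the allowance of 0.3 kcal/mol; the pair's order holds: the 3-furyl member has the lower barrier in electronic energy and in the zero-point-corrected energy.

How often such an estimate holds was counted on some computed cases of the class; for further cases it may hold less often.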